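I start with what is drawn. The reactant is `C[CH:5]([N:3]=O)[CH:8](C)CN`. C5 carries a methyl group, one hydrogen of its own and the nitroso group through N3. Its neighbour C8 carries a methyl group, an aminomethyl group and H8. The product is `C[CH2:5][C:8](C)(CN)[N:3]=O`. There the nitroso group sits on C8 and the former H8 sits on C5. The carbon skeleton is untouched.

I list the bonds. C5-N3 breaks. C8-H8 breaks. C8-N3 forms. C5-H8 forms. Two groups swap places across one carbon-carbon bond. The reacting atoms C5, N3, C8 and H8 form a ring of four atoms at the transition state.

What would one say without any number? The forecaster reasoned that the nitroso nitrogen could bridge the two carbons with its lone pair. It expected the nitroso group to slide toward C8 and to leave C5 short of electrons. That shortage should then pull H8 across. The forecaster pictured the new bond of H8 to C5 as largely built while the old bond to C8 would only start to stretch. It reasoned that bridging and hydrogen transfer would come in sequence, so the profile should show two stages over a single saddle. The forecaster judged reactant and product to be close in energy, so the transition state should sit in the middle of the path. It also expected a very costly exchange, since nothing in the molecule would stabilise the four-centre arrangement.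

Now I walk the path. I fix my conventions before I go. On energies: unless something else is named, an energy here is an electronic energy at B3LYP-D3(BJ)/def2-SVP in the gas phase, and a barrier is counted from the minimum at the reactant end of the path. On bonds: bond orders are Wiberg bond orders in the IAO basis.

I look at the nitrogen and both of its carbon partners, and I check where H8 stands. In the calculation, at 24% of the stretch of the path in which the bonds change the electronic energy at B3LYP-D3(BJ)/def2-SVP in the gas phase is 61.2 kcal/mol above the minimum at the reactant end of the path, with C5-H8 at 1.82 Å (bond order 0.04), C8-N3 at 1.68 Å (0.51), C8-H8 at 1.13 Å (0.78), C5-N3 at 1.42 Å (1.11).

Where is the top? The transition state lies at 51% of the stretch of the path in which the bonds change. On its position: the blind forecast that the transition state would be central holds: judged by how far the bond changes have come, the transition state is central.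

How high is the top? The path's own summit is a barrier of 80.2 kcal/mol in electronic energy above the minimum at the reactant end of the path at B3LYP-D3(BJ)/def2-SVP in the gas phase. A single point on the same geometry gives a barrier of 78.6 kcal/mol in electronic energy above the minimum at the reactant end of the path at ωB97M-V/def2-TZVP//B3LYP-D3(BJ)/def2-SVP in the gas phase. The blind forecast of 68.0 kcal/mol for the barrier in electronic energy above the minimum at the reactant end of the path at B3LYP-D3(BJ)/def2-SVP in the gas phase came out 12.2 kcal/mol too low.

Next I look toward the product end. I want to see which carbon has H8 there, and what remains between N3 and its old carbon. Computed, at 97% of the stretch of the path in which the bonds change the electronic energy at B3LYP-D3(BJ)/def2-SVP in the gas phase is 41.7 kcal/mol above the minimum at the reactant end of the path, with C5-H8 at 1.11 Å (bond order 0.87), C8-N3 at 1.42 Å (1.08), C8-H8 at 2.02 Å (0.01), C5-N3 at 1.84 Å (0.29).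

Now the sequence. I take the two bonds of the nitrogen. Along the path C8-N3 changes before C5-N3. Then I take the two bonds at the tertiary carbon: along the path C8-N3 changes before C8-H8. What about the two bonds of H8? The blind forecast that C5-H8 would change before C8-H8 along the path stays open: the calculation does not settle it.

One question is left, the shape of the whole passage. As to that shape, the forecast that the path would run in two stages does not hold: along the path the bonds change in one stage.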